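`O(C)C(=O)C[N:2]1[C@@H](CCc2ccccc2)CCC[C@H]1CCc1ccccc1.C[CH2:7][Br:6]`

The bonds at stake are N2-C7 and C7-Br6, in `O(C)C(=O)C[N:2]1[C@@H](CCc2ccccc2)CCC[C@H]1CCc1ccccc1.C[CH2:7][Br:6]>>COC(=O)C[N@@+:2]1([CH2:7]C)[C@@H](CCc2ccccc2)CCC[C@H]1CCc1ccccc1.[Br-:6]`. N2-C7 forms and C7-Br6 breaks. As drawn, the step is a halide displacement at carbon by a tertiary amine. The substrate is built on a six-membered ring whose two carbons beside the ring nitrogen each carry a phenylethyl arm. N2 is that ring nitrogen, and its third carbon substituent is a methylene group joined to a methyl ester. C7 is the methylene carbon of the bromoethane, bonded to one methyl group and to Br6. In the product N2 carries four carbon substituents and a formal positive charge, and Br6 stands alone as bromide. One saddle point lies between these two sides, and a reader who asks for its barrier meets several questions. How high is it? In which kind of energy is the height quoted? From which zero is it counted, given that two molecules enter the step?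

A first answer needs a convention: gas-phase electronic energy is meant, counted from the separate molecules, save where noted. The source of both energies and geometries is OrbMol v2 (a neural network potential). On that convention this step has a barrier of 24.0 kcal/mol above the separate molecules, in electronic energy. The path was followed from a single initial conformer.

The next question concerns the kind of energy. The treatment of low modes after Grimme gives each vibration an entropy between that of a harmonic oscillator and that of a free rotor, the softer the vibration, the closer to the rotor, while zero-point energy and enthalpy stay harmonic. Going over to free energy, on the scale of free energy (298 K, 1 atm, low modes treated after Grimme), the barrier counted from the separated molecules stands 16.6 kcal/mol higher than in electronic energy. The step then has a barrier of 40.6 kcal/mol above the separated molecules, in free energy.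

Now the zero. Two molecules can be taken apart from each other or taken as the pair that they form, and each choice gives a zero of its own. From the two partners' complex the electronic barrier is 9.7 kcal/mol higher than from the separated molecules. Quoted this way, the saddle point has a barrier of 33.7 kcal/mol above the complex of both partners, in electronic energy. The corresponding free-energy figure is a barrier of 36.4 kcal/mol above the two partners' complex, in free energy. The potential stands in for ωB97M-V in def2-TZVPD.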